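In this case the forecaster worked from the structures, the bonds that change, the level and the medium, and from nothing else. It could see which atoms are joined to which; it could see no energy, no length and no bond order from the calculation. The step it was given is drawn as `COC(=O)[C@@]1(CO)C[C@H:2]2[CH:3]=[N:4][C@@H:8]1[N:1]=[N:9]2>>COC(=O)[C@@]1(CO)C[CH:2]=[CH:3][N:4]=[CH:8]1.[N:9]#[N:1]`.

The step drawn here, read from left to right, is a retro-Diels-Alder loss of dinitrogen from the bicyclic adduct of an azine and an alkene.

The drawing can be read as follows. In the reactant, C2 and C8 are the bridgeheads. One bridge between them runs through N9 and N1, which share a double bond. Another runs through C3 and N4, which also share a double bond. The third runs through a methylene group and the quaternary carbon that bears the ester and the hydroxymethyl group. C2-N9 and N1-C8 are the bonds that break, and N1 and N9 leave as dinitrogen, their double bond rising to a triple bond. In what stays behind, C2-C3 rises to a double bond, C8-N4 rises to a double bond and N4-C3 drops to a single bond. The organic product is a single six-membered ring, with the ester and the hydroxymethyl group still on one carbon.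

From this drawing the forecaster argued that forming dinitrogen would make the step strongly exergonic, and that the transition state should therefore come early. It reasoned that the barrier would owe its height to two bonds breaking at once in a rigid bicyclic framework, and that conjugation in the product would offer limited help. The breaking bonds were expected to be stretched only moderately at the saddle point. On their relative lengths, the forecaster reasoned, mistakenly, that the lone pair on N4 could feed the developing N4-C8 double bond as N1-C8 stretched; that lone pair lies in the plane of the imine, outside the π system that forms the new double bond. On the forecaster's premise, the same help should be missing at C2, so C2-N9 should stay the shorter of the two. The forecaster concluded that N1-C8 would be the longer bond at the saddle point.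

Now to the calculation. For the energies, unless something else is named, barriers are counted from the minimum at the reactant end of the path and given in free energy (low modes after Grimme, 1 atm), in the gas phase, at ωB97M-V/def2-TZVP//B3LYP-D3(BJ)/def2-SVP. The overall step comes to a -42.1 kcal/mol reaction energy in free energy (low modes after Grimme, 1 atm) between the minima at the two ends of the path at ωB97M-V/def2-TZVP//B3LYP-D3(BJ)/def2-SVP in the gas phase. How high is the climb on the way there? It comes out as a barrier of 9.1 kcal/mol in free energy (low modes after Grimme, 1 atm) above the minimum at the reactant end of the path at ωB97M-V/def2-TZVP//B3LYP-D3(BJ)/def2-SVP in the gas phase. The blind forecast of 27.0 kcal/mol for the barrier in free energy (low modes after Grimme, 1 atm) above the minimum at the reactant end of the path at ωB97M-V/def2-TZVP//B3LYP-D3(BJ)/def2-SVP in the gas phase was 17.9 kcal/mol too high.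

The optimised transition state has a single imaginary frequency of 509i cm-1. Of the stretching of the two breaking bonds in the imaginary mode, C2-N9 makes up 55%. What do the two breaking bonds look like at this point? The path starts with C2-N9 measuring 1.51 Å at the reactant end of the path and reaches C2-N9 measuring 1.84 Å at the transition state. The forecast of 2.05 Å for C2-N9 was 0.21 Å too long. The other breaking bond begins with N1-C8 measuring 1.51 Å at the reactant end of the path and arrives at N1-C8 measuring 1.81 Å at the transition state. The forecast of 2.25 Å for N1-C8 was 0.44 Å too long.

How far have the bonds come in electronic terms? By bond order is meant the Wiberg bond order in the IAO basis, by charge the IAO charge, at B3LYP-D3(BJ)/def2-SVP. The bond order of C2-N9 at the transition state, 0.57, and that of N1-C8, 0.58, are about the same. Around the ring, the saddle point shows a bond order of 1.25 for C2-C3 at the transition state, a bond order of 1.29 for C8-N4 and a bond order of 1.57 for N4-C3. The departing nitrogen pair has a bond order of 2.34 for N9-N1. Along the path C2-N9 and N1-C8 change together, and along the path the bonds change in one stage. At the transition state, C2-N9 and N1-C8 are about equally far along, with a synchronicity of 0.98 at the transition state. C2-N9 stands at 40% of its change in bond order at the transition state, and N1-C8 stands at 38% of its change in bond order. The two breaking bonds have made 39% of their change in bond order on average. As to the position of the saddle point on the path, the blind forecast that the transition state would be early holds: this is an early transition state.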